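What could the forecaster see, and what could it not? It could see the two structures and the bond that breaks, and it could see no number of the calculation. It could lean on no barrier, no length and no bond order.

The step as drawn is `Fc1ccccc1[C:7]1=[CH:9][CH2:8][S:5][CH:2]=[CH:1]1>>Fc1ccccc1/[C:7]([CH:9]=[CH2:8])=[CH:1]/[CH:2]=[S:5]`.

What do the structures show? The ring on the left has six atoms. Reading around it from sulfur, S5 is bonded to C2, C2 to C1, C1 to C7, C7 to C9, C9 to C8, and C8 back to S5. Two carbon-carbon double bonds lie in the ring, one between C7 and C9 and one between C1 and C2. C8 is the saturated methylene carbon, and C7 carries the fluorophenyl ring. On the right the ring is gone. S5-C8 breaks, C8 and C9 form a terminal vinyl group on C7, and C2 and S5 form a thioaldehyde end. In the drawing, C8-C9, S5-C2 and C7-C1 each rise to a double bond, and C9-C7 and C1-C2 each drop to a single bond.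

The step drawn here, read from left to right, is a six-electron ring opening of a 2H-thiopyran, in which the bond from sulfur to the saturated ring carbon breaks, to an open-chain thiocarbonyl compound with a cis middle double bond.

What should the climb cost, judging from the structures alone? The forecaster reasoned that the long, weak carbon-sulfur bond would keep the barrier down. It expected the fluorophenyl group on C7 to help the transition state slightly through conjugation. The forecaster judged that the new carbon-sulfur double bond would be weak and that the thioaldehyde would be a poor sink. The open form should then sit above the ring.

Where on the path should the saddle point lie? The forecaster reasoned that an uphill opening with a weak product pi bond would push the transition state toward the product side. It expected a late transition state, with S5-C8 strongly stretched.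

With the forecast set down, the calculation can speak, and the first question is the height of the barrier. The setting, unless another is named: free energy (low modes after Grimme, 1 M), ωB97M-V/def2-TZVP//B3LYP-D3(BJ)/def2-SVP, the gas phase, with a barrier measured from the reactant at its lowest located minimum. The path runs in one stage. On the geometries optimised at B3LYP-D3(BJ)/def2-SVP, the saddle point's and those of the minima on both sides, the barrier in free energy (low modes after Grimme, 1 M) above the reactant at its lowest located minimum in the gas phase comes to 22.0 kcal/mol at B3LYP-D3(BJ)/def2-SVP, 27.8 kcal/mol at M06-2X/6-311+G(d,p), 26.4 kcal/mol at PBE0-D3(BJ)/def2-SVP, 27.6 kcal/mol at PBE0-D3(BJ)/def2-TZVP and 30.1 kcal/mol at ωB97M-V/def2-TZVP. The blind forecast of 26.0 kcal/mol for the barrier in free energy (low modes after Grimme, 1 M) above the reactant at its lowest located minimum at ωB97M-V/def2-TZVP//B3LYP-D3(BJ)/def2-SVP in the gas phase was 4.1 kcal/mol too low.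

What does the far end of the step cost? The open chain comes with a 17.9 kcal/mol reaction energy in free energy (low modes after Grimme, 1 M) between the reactant and the product, each at its lowest located minimum at ωB97M-V/def2-TZVP//B3LYP-D3(BJ)/def2-SVP in the gas phase.

Does a surrounding medium move the barrier? Two continuum models of very different liquids give the answer. At B3LYP-D3(BJ)/def2-SVP, in electronic energy, the SMD (solvation model based on density) continuum model of acetonitrile in place of the gas phase moves the barrier, counted from the reactant at its lowest located minimum, by 0.2 kcal/mol: the two values count as about the same. At B3LYP-D3(BJ)/def2-SVP, in electronic energy, the SMD (solvation model based on density) continuum model of toluene in place of the gas phase moves the barrier, counted from the reactant at its lowest located minimum, by 0.0 kcal/mol: the two values count as about the same.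

How long is the breaking bond at the saddle point? The optimised structures have S5-C8 measuring 1.83 Å at the reactant end of the path and S5-C8 measuring 2.61 Å at the transition state. The forecast of 2.35 Å for S5-C8 was 0.26 Å too short.

A length speaks for one bond, and bond orders speak for the whole array. Charges are IAO charges and bond orders are Wiberg bond orders in the IAO basis, at B3LYP-D3(BJ)/def2-SVP. The saddle point has an S5-C8 bond order of 0.29 at the transition state, beside an S5-C2 bond order of 1.60 and a C8-C9 bond order of 1.60. The carbon skeleton shows a C7-C1 bond order of 1.42, a C9-C7 bond order of 1.25 and a C1-C2 bond order of 1.34.

What happens at the two ends of the breaking bond? The sulfur end has a charge of 0.18 e on S5 at the reactant end of the path and a charge of -0.03 e on S5 at the transition state. The methylene end has a charge of -0.32 e on C8 at the reactant end of the path and a charge of -0.21 e on C8 at the transition state.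

How far along the path, then, does the saddle point stand? S5-C8 stands at 76% of its change in bond order. The blind forecast that the transition state would be late holds: the transition state is late.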